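Student: How much does the barrier of a step like this one depend on the way it is calculated, and what do I allow for on the next step of its kind?

Tutor: Start with what sits on and next to the reacting atoms in the reaction as drawn, `CC(C)=[C:8]=[O:5].O=[C:4]=[CH:9]Br>>CC(C)=[C:8]1[O:5][C:4](=O)[C@H:9]1Br`. The step drawn here, read from left to right, is a [2+2] cycloaddition of two ketenes to a 4-alkylidene beta-lactone (the diketene type). The left partner is dimethylketene. Its central carbon, C8, carries a double bond to O5 and a second double bond to an unlabelled carbon, and that neighbour bears two methyl groups. The right partner is bromoketene. Its central carbon, C4, carries a double bond to an unlabelled oxygen and a second double bond to the end carbon, C9. C9 bears one hydrogen and the bromine.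

Now take the bonds that change. In dimethylketene the reacting double bond is C8-O5, the one to oxygen. In bromoketene it is C9-C4, the one between the two carbons. Two bonds form. The new bond C9-C8 joins the bromine-bearing carbon to the central carbon of dimethylketene. The new bond C4-O5 joins the central carbon of bromoketene to the oxygen of dimethylketene. C9-C4 drops to a single bond, and C8-O5 drops to a single bond.

New in the product is a four-membered ring of C8, O5, C4 and C9. Outside that ring, C8 bears the double bond to the carbon with the two methyl groups and C4 bears the carbonyl oxygen. C9 is now a stereocentre, with hydrogen and bromine as its two groups outside the ring. The geometries come from B3LYP-D3(BJ)/def2-SVP; the barriers, electronic energies in the gas phase, count from the separated molecules. At B3LYP-D3(BJ)/def2-SVP this step's barrier is 17.9 kcal/mol, at B3LYP-D3(BJ)/def2-TZVP 19.3 kcal/mol: a move by +1.4 kcal/mol. Over 266 steps of the class, computed alike, that change has a median of +2.5 kcal/mol; its middle eight tenths run from +1.2 kcal/mol to +3.4 kcal/mol: this step lies inside that span. What to allow for on a next step of this class computed alike: 1.3 kcal/mol around the barrier at B3LYP-D3(BJ)/def2-SVP with the class's median added, as in eight of ten or more of these steps. For this step too the sum came within the allowance: 20.4 kcal/mol, 1.1 kcal/mol from its barrier at B3LYP-D3(BJ)/def2-TZVP.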